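`O=[N+]([O-])/[CH:3]=[CH:4]/[CH:2]=[CH2:7].Fc1c(F)c(F)c(C[CH:8]=[O:5])c(F)c1F`

The bonds to be made are C3-C8 and C7-O5, in the reaction `O=[N+]([O-])/[CH:3]=[CH:4]/[CH:2]=[CH2:7].Fc1c(F)c(F)c(C[CH:8]=[O:5])c(F)c1F>>O=[N+]([O-])[C@H:3]1[CH:4]=[CH:2][CH2:7][O:5][C@@H:8]1Cc1c(F)c(F)c(F)c(F)c1F`. Around them the drawing rearranges: C8-O5 drops to a single bond, C3-C4 drops to a single bond, C2-C7 drops to a single bond, and C4-C2 rises to a double bond. The atoms C3, C4, C2, C7, O5 and C8 end up as the six-membered ring of `O=[N+]([O-])[C@H]1C=CCO[C@@H]1Cc1c(F)c(F)c(F)c(F)c1F`.

Now one group is exchanged. The nitro member starts from the diene `[CH2:7]=[CH:2]/[CH:4]=[CH:3]/[N+](=O)[O-]`, the fluoro member from the diene `[CH2:7]=[CH:2]/[CH:4]=[CH:3]/F`; both meet the same aldehyde, `[O:5]=[CH:8]Cc1c(F)c(F)c(F)c(F)c1F`, and the fluoro member ends in `Fc1c(F)c(F)c(C[C@@H:8]2[O:5][CH2:7][CH:2]=[CH:4][C@H:3]2F)c(F)c1F`. The exchanged group stands on C3, an atom that gains a bond in this step. C7, at the other end of the diene, lies three bonds from C3 and gains a bond too. What does the exchange do to the barrier? Does its effect stay at C3 and C8, or does it reach C7 and O5? Does the place of the transition state along the path move, and where does the step end?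

Here the level is ωB97M-V/def2-TZVP//B3LYP-D3(BJ)/def2-SVP in the gas phase, energies are told in electronic energy and a barrier is measured from the separated molecules, save where something else is named. Each member's transition state is the exo one; the endo paths are not compared here. For the exchange itself, from the nitro member to the fluoro member the barrier in electronic energy above the separated molecules at ωB97M-V/def2-TZVP//B3LYP-D3(BJ)/def2-SVP in the gas phase goes up by 2.8 kcal/mol, from 24.5 kcal/mol to 27.3 kcal/mol.

The next thing to look at is each member's transition state and the atoms that carry the new bonds. By bond order is meant the Wiberg bond order in the IAO basis, by charge the IAO charge, at B3LYP-D3(BJ)/def2-SVP. The question goes to C3-C8: what charge stands on each of its carbons? The charge on C3 at the transition state of the fluoro member, 0.12 e, is more positive than that at the transition state of the nitro member, -0.15 e. On the carbonyl carbon at the other end of that bond, the charge on C8 at the transition state of the fluoro member, 0.15 e, is more negative than that at the transition state of the nitro member, 0.18 e. Then C7-O5: what charge do its two atoms carry? The charge on C7 at the transition state of the fluoro member, -0.13 e, is more negative than that at the transition state of the nitro member, -0.09 e, and the charge on O5 at the transition state of the fluoro member, -0.42 e, is more negative than that at the transition state of the nitro member, -0.38 e.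

How far have the two forming bonds come at this point, and how evenly do they change? The two members are about the same in the mean share of their change in bond order that the two forming bonds have made and the synchronicity, all at the transition state. Along the path, the transition state is central in both members.

The product side remains, with each member closing the ring drawn above. The reaction energy in electronic energy between the separate, relaxed molecules of the two sides at ωB97M-V/def2-TZVP//B3LYP-D3(BJ)/def2-SVP in the gas phase for the fluoro member, -29.0 kcal/mol, is lower than that for the nitro member, -27.9 kcal/mol. A second pair of barriers stands beside the first, and the barrier in electronic energy above the separated molecules at B3LYP-D3(BJ)/def2-SVP in the gas phase for the fluoro member, 20.5 kcal/mol, is higher than that for the nitro member, 17.5 kcal/mol.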